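`O=[C:1]=[CH:3]Br.FC(F)(F)c1cccc([CH:6]=[O:4])c1`

Both reactions start from the same partner, `O=[C:1]=[CH:3]Br`, a ketene with C1 as its central carbon and bromine on its terminal carbon C3. The other partner is an aldehyde with C6 as its carbonyl carbon and O4 as its oxygen: `[O:4]=[CH:6]c1cccc(C(F)(F)F)c1` in one reaction, `COC([CH:6]=[O:4])OC` in the other. C3-C6 and C1-O4 are the new bonds. C6-O4 drops to a single bond, and C3-C1 drops to a single bond as well. The drawn products, `O=C1O[C@H](c2cccc(C(F)(F)F)c2)[C@H]1Br` and `COC(OC)[C@@H]1OC(=O)[C@H]1Br`, each hold a four-membered ring.

What differs stands directly on C6, an atom that gains a bond. The 3-(trifluoromethyl)phenyl member carries a benzene ring there, with the trifluoromethyl group meta to C6. The dimethoxymethyl member carries a carbon with two methoxy groups.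

What should this change do to the barrier? The forecaster reasoned that C6 would take on positive charge on the way to the transition state. It reasoned that a group stabilising this charge should lower the barrier. The forecaster expected the aryl ring to delocalise the charge through its pi system. The meta trifluoromethyl group was expected to damp this effect by induction. The forecaster thought that the two oxygens of the dimethoxymethyl group would withdraw charge inductively. The forecaster pictured that group as an obstacle to the approach of C3. The forecaster concluded that the 3-(trifluoromethyl)phenyl member would have the lower barrier, and it guessed a size for the gap.

Now the barriers. Energies are given in electronic energy at ωB97M-V/def2-TZVP//B3LYP-D3(BJ)/def2-SVP in the gas phase, unless something else is named, and a barrier is counted from the separated molecules. The blind forecast that the 3-(trifluoromethyl)phenyl member would have the lower barrier does not hold: the barrier in electronic energy above the separated molecules at ωB97M-V/def2-TZVP//B3LYP-D3(BJ)/def2-SVP in the gas phase for the 3-(trifluoromethyl)phenyl member, 18.2 kcal/mol, is higher than that for the dimethoxymethyl member, 15.8 kcal/mol. In the calculation, the barrier in electronic energy above the separated molecules at ωB97M-V/def2-TZVP//B3LYP-D3(BJ)/def2-SVP in the gas phase of the dimethoxymethyl member lies 2.4 kcal/mol below that of the 3-(trifluoromethyl)phenyl member. The blind forecast of 2.0 kcal/mol for the gap by which the 3-(trifluoromethyl)phenyl member would lie below the other, both barriers taken in electronic energy above the separated molecules at ωB97M-V/def2-TZVP//B3LYP-D3(BJ)/def2-SVP in the gas phase, came out 4.4 kcal/mol too large.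

What do the two transition states look like? The group stands on C6. The bond to look at is C3-C6, with C1-O4 beside it. In the optimised structures, C3-C6 at the transition state of the dimethoxymethyl member, 2.22 Å, is shorter than that bond at the transition state of the 3-(trifluoromethyl)phenyl member, 2.54 Å. For the bond between C1 and O4, C1-O4 at the transition state of the 3-(trifluoromethyl)phenyl member, 1.62 Å, is shorter than that bond at the transition state of the dimethoxymethyl member, 1.89 Å.

How far have these bonds come? By bond order is meant the Wiberg bond order in the IAO basis, at B3LYP-D3(BJ)/def2-SVP. The mean share of their change in bond order that the two forming bonds have made at the transition state of the 3-(trifluoromethyl)phenyl member, 39%, is larger than that at the transition state of the dimethoxymethyl member, 33%. Bond by bond, C1-O4 is further along than C3-C6 at the transition state of the 3-(trifluoromethyl)phenyl member, and at the transition state of the dimethoxymethyl member, C1-O4 and C3-C6 are about equally far along.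

How evenly do the two bonds change? The synchronicity at the transition state of the dimethoxymethyl member, 0.97, is larger than that at the transition state of the 3-(trifluoromethyl)phenyl member, 0.58. As for the place on the path, the transition state is early in both members.

Where does the step end? The calculation finds that the reaction energy in electronic energy between the separate, relaxed molecules of the two sides at ωB97M-V/def2-TZVP//B3LYP-D3(BJ)/def2-SVP in the gas phase for the 3-(trifluoromethyl)phenyl member, -33.3 kcal/mol, is higher than that for the dimethoxymethyl member, -41.3 kcal/mol.

One more comparison of barriers remains. The barrier in electronic energy above the separated molecules at B3LYP-D3(BJ)/def2-SVP in the gas phase for the 3-(trifluoromethyl)phenyl member, 11.5 kcal/mol, and that for the dimethoxymethyl member, 11.4 kcal/mol, are about the same.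

And the C3-C6 distance at the transition state, beside the barrier?

In this pair the lower barrier in electronic energy above the separated molecules at ωB97M-V/def2-TZVP//B3LYP-D3(BJ)/def2-SVP in the gas phase goes with the shorter C3-C6 distance at the transition state.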